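`F[C:1][F:8].FC(F)(F)OC[C:5]#[CH:6]`

Two fluorine atoms, one of them labelled F8, are the whole substitution at C1 of the carbene `F[C:1][F:8]`, a carbon with two bonds as drawn. The partner `FC(F)(F)OC[C:5]#[CH:6]` is a terminal alkyne and an ether: its triple bond joins C5 and C6, C6 carries one hydrogen, and C5 carries a methylene group whose oxygen bears a trifluoromethyl group. The product is the cyclopropene `FC(F)(F)OC[C:5]1=[CH:6][C@:1]1(F)[F:8]`. The step drawn here, read from left to right, is an addition of a singlet carbene to an alkyne (a cyclopropene forms).

The carbene carbon becomes bonded to both ends of the triple bond. C1-C5 and C1-C6 are the two new bonds on the product side. No bond is drawn as gone. Between C5 and C6 the drawing has a triple bond on the left and a double bond on the right. The ring of the product has three atoms: C1, C5 and C6. C1 has four bonds as drawn in the product, two to fluorine and two to ring carbons. The methylene group on C5 places the ether oxygen one atom away from the ring.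

The two levels differ in how the energy is computed, not in the structures: the geometries are those of B3LYP-D3(BJ)/def2-SVP; reaction energies are differences between the separate, relaxed molecules of the two sides; the comparison is of electronic energies in the gas phase. This step's reaction energy is -54.6 kcal/mol at B3LYP/def2-SVP and -57.4 kcal/mol at B3LYP-D3(BJ)/def2-SVP, a shift of -2.8 kcal/mol. Among the 239 steps counted for this class, the shift has its median at -4.7 kcal/mol; -7.8 kcal/mol to -3.3 kcal/mol holds eight of ten; among those counted, this step lies over that span. On a further step of the class, take 4.7 kcal/mol off the value at B3LYP/def2-SVP, and the result estimates that step's reaction energy at B3LYP-D3(BJ)/def2-SVP; 3.1 kcal/mol is the margin (how far that span reaches from its median); it is the shift's spread that the margin measures: how near either level comes to the true value is another matter. Applied to this step, the rule turns -54.6 kcal/mol into -59.3 kcal/mol (less 4.7 kcal/mol), where B3LYP-D3(BJ)/def2-SVP gives -57.4 kcal/mol, 1.9 kcal/mol away, inside the margin; a step beyond the span's end nearer the median can still lie inside the margin, which is the span's longer side. On the same geometries the more reliable ωB97M-V/def2-TZVP gives this step a reaction energy of -51.0 kcal/mol.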